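`Cn1cc[n:8]c1.C#C[CH2:2][Br:6]`

Start with the two molecules on the page. The one on the left is a five-membered ring with two nitrogens, and a methyl group sits on one of them. The other ring nitrogen, N8, carries no group and has a ring carbon on each side. The second molecule is a short chain: C2 is a methylene carbon that holds Br6 on one side and the carbon-carbon triple bond on the other.

Drawn out, the step is `Cn1cc[n:8]c1.C#C[CH2:2][Br:6]>>C#C[CH2:2][n+:8]1ccn(C)c1.[Br-:6]`. N8-C2 forms and C2-Br6 breaks. Two neutral molecules go in; a ring with a formal positive charge on N8 and a bromide ion come out.

As drawn, from left to right, this step is a Menshutkin-type alkylation of an azine or azole at nitrogen by an alkyl halide.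

How high is the barrier of this step? And when somebody quotes that barrier to me, which number are they quoting, given that one saddle point can carry several? How far apart do those numbers lie?

A number means nothing to me until I know what it is counted from. Unless something else is named, an energy here is an electronic energy at ωB97M-V/def2-TZVP on geometries from B3LYP-D3(BJ)/ma-def2-SVP (with p functions on hydrogen) in a conductor-like polarizable continuum model of acetonitrile and a barrier is counted from the separated molecules; the geometries were optimised in that medium too. On that footing, the step has a barrier that comes to 16.1 kcal/mol in electronic energy above the separated molecules at ωB97M-V/def2-TZVP//B3LYP-D3(BJ)/ma-def2-SVP (with p functions on hydrogen) in a conductor-like polarizable continuum model of acetonitrile.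

That is the bare figure, and the other kinds of energy start from it. Zero-point energy is the vibrational energy a molecule keeps even in its lowest state. With that term included, the step has a barrier that comes to 16.3 kcal/mol in electronic energy with zero-point energy above the separated molecules at ωB97M-V/def2-TZVP//B3LYP-D3(BJ)/ma-def2-SVP (with p functions on hydrogen) in a conductor-like polarizable continuum model of acetonitrile. At B3LYP-D3(BJ)/ma-def2-SVP (with p functions on hydrogen) in a conductor-like polarizable continuum model of acetonitrile, electronic energy with zero-point energy in place of electronic energy moves the barrier, counted from the separated molecules, by 0.2 kcal/mol: the two values count as about the same.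

Enthalpy is the next kind to look at, and for it the step has a barrier that comes to 16.6 kcal/mol in enthalpy above the separated molecules at ωB97M-V/def2-TZVP//B3LYP-D3(BJ)/ma-def2-SVP (with p functions on hydrogen) in a conductor-like polarizable continuum model of acetonitrile. At B3LYP-D3(BJ)/ma-def2-SVP (with p functions on hydrogen) in a conductor-like polarizable continuum model of acetonitrile, enthalpy in place of electronic energy moves the barrier, counted from the separated molecules, by 0.5 kcal/mol: the two values count as about the same.

Free energy comes next, and here the step has a barrier that comes to 26.6 kcal/mol in free energy (harmonic, 1 atm) above the separated molecules at ωB97M-V/def2-TZVP//B3LYP-D3(BJ)/ma-def2-SVP (with p functions on hydrogen) in a conductor-like polarizable continuum model of acetonitrile. At B3LYP-D3(BJ)/ma-def2-SVP (with p functions on hydrogen) in a conductor-like polarizable continuum model of acetonitrile, free energy (harmonic, 1 atm) in place of electronic energy raises the barrier, counted from the separated molecules, by 10.5 kcal/mol.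

The low modes can be treated another way, and the same saddle point then has a barrier that comes to 28.0 kcal/mol in free energy (low modes after Grimme, 1 atm) above the separated molecules at ωB97M-V/def2-TZVP//B3LYP-D3(BJ)/ma-def2-SVP (with p functions on hydrogen) in a conductor-like polarizable continuum model of acetonitrile.

The standard state is the next thing to switch. For the harmonic treatment, the switch gives a barrier that comes to 24.7 kcal/mol in free energy (harmonic, 1 M) above the separated molecules at ωB97M-V/def2-TZVP//B3LYP-D3(BJ)/ma-def2-SVP (with p functions on hydrogen) in a conductor-like polarizable continuum model of acetonitrile. For the treatment after Grimme, the same switch gives a barrier that comes to 26.1 kcal/mol in free energy (low modes after Grimme, 1 M) above the separated molecules at ωB97M-V/def2-TZVP//B3LYP-D3(BJ)/ma-def2-SVP (with p functions on hydrogen) in a conductor-like polarizable continuum model of acetonitrile.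

So much for the kind of energy. What happens when the method changes and the geometries stay as they are? One set of structures, the saddle point and the minima on both sides as optimised at B3LYP-D3(BJ)/ma-def2-SVP (with p functions on hydrogen), gives a barrier in electronic energy above the separated molecules in a conductor-like polarizable continuum model of acetonitrile of 9.3 kcal/mol at B3LYP-D3(BJ)/ma-def2-SVP (with p functions on hydrogen), 13.3 kcal/mol at PBE0-D3(BJ)/def2-TZVP, 16.4 kcal/mol at ωB97X-D/def2-TZVP and 16.1 kcal/mol at ωB97M-V/def2-TZVP.

Now to where the step leads. The path ends with a reaction energy that comes to -28.6 kcal/mol in electronic energy between the minima at the two ends of the path at B3LYP-D3(BJ)/ma-def2-SVP (with p functions on hydrogen) in a conductor-like polarizable continuum model of acetonitrile. The same two ends show a reaction energy that comes to -24.9 kcal/mol in electronic energy between the minima at the two ends of the path at ωB97M-V/def2-TZVP//B3LYP-D3(BJ)/ma-def2-SVP (with p functions on hydrogen) in a conductor-like polarizable continuum model of acetonitrile.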